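The reaction as drawn is `[CH:9]#[N+:7][S-:5].C[C:1](C)=[CH:6]c1ccccc1F>>C[C:1]1(C)[CH:9]=[N:7][S:5][C@@H:6]1c1ccccc1F`. As drawn, from left to right, this step is a 1,3-dipolar cycloaddition of a nitrile sulfide to an alkene. In the alkene `C[C:1](C)=[CH:6]c1ccccc1F`, C1 bears two methyl groups, and C6 bears one hydrogen and a benzene ring with a fluorine on the ring carbon next to the point of attachment. In the nitrile sulfide `[CH:9]#[N+:7][S-:5]`, C9 bears one hydrogen and is triply bonded to N7, which carries a formal positive charge. N7 is singly bonded to S5, which carries a formal negative charge and has no further substituent. The product `C[C:1]1(C)[CH:9]=[N:7][S:5][C@@H:6]1c1ccccc1F` is a five-membered ring of three carbons, one nitrogen and one sulfur, and it carries no formal charges. Two bonds form: C9-C1 joins the hydrogen-bearing carbon of the nitrile sulfide to the alkene carbon with the two methyl groups, and S5-C6 joins the sulfur to the alkene carbon with the aryl ring. No pair of atoms loses its bond outright. C1-C6 drops to a single bond, and C9-N7, drawn triple in the reactant, is drawn double in the product. C1 now has four carbon neighbours. C6 is bonded to S5, C1, the aryl ring and one hydrogen, and it is drawn with a defined configuration. Both levels are run on one set of geometries, from B3LYP-D3(BJ)/def2-SVP; reaction energies are differences between the separate, relaxed molecules of the two sides; the energies are electronic, in the gas phase. This step's reaction energy is -44.1 kcal/mol at B3LYP-D3(BJ)/def2-SVP and -40.6 kcal/mol at B3LYP-D3(BJ)/def2-TZVP, a shift of +3.5 kcal/mol. In this class, with 792 steps counted, the median shift is +3.6 kcal/mol, with eight of ten between +2.7 kcal/mol and +4.7 kcal/mol; among those counted, this step lies inside that span. Given a further step of the class, the class's rule gives that step's reaction energy at B3LYP-D3(BJ)/def2-TZVP as the one at B3LYP-D3(BJ)/def2-SVP plus 3.6 kcal/mol, with a margin of 1.1 kcal/mol, as far as that span reaches from the median; the margin is on the shift between the two levels alone, not on how accurate either level is. For this step the rule yields -44.1 kcal/mol plus 3.6 kcal/mol, that is -40.5 kcal/mol; the value computed at B3LYP-D3(BJ)/def2-TZVP is -40.6 kcal/mol; the two values lie 0.1 kcal/mol apart, inside the margin. With the geometries unchanged, a better level, ωB97M-V/def2-TZVP, gives this step a reaction energy of -51.8 kcal/mol.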